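I start with what is drawn. Take the bromo member: `Br[c:3]1o[cH:9][cH:8][cH:6]1.C1COC([CH:1]=[O:5])O1>>Br[C@:3]12O[C@H:9]([CH:8]=[CH:6]1)[C@H:1](C1OCCO1)[O:5]2`. The five-membered ring holds one oxygen. C3 and C9 both sit next to that oxygen. C3 carries the bromine. C9 carries a hydrogen and nothing else. C6 is joined to C3, and C8 is joined to C9. Each of those two carries a hydrogen as well. The partner is `[O:5]=[CH:1]C1OCCO1`. It is an aldehyde. C1 is its carbonyl carbon and O5 its carbonyl oxygen. C1 also carries the dioxolane ring. This aldehyde is the same in all four members.

What must happen? Two bonds form: C9-C1 and C3-O5. In the drawn product, C8-C6 rises to a double bond. C9-C8, C6-C3 and C1-O5 each drop to a single bond. The old ring oxygen stays bonded to both C3 and C9. At the transition state, C3, C6, C8, C9, C1 and O5 form a ring of six atoms. I will keep my eye on the two new bonds.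

Now the differences. Only the group on C3 changes. The other three ring partners are `Cl[c:3]1[cH:6][cH:8][cH:9]o1`, `CO[c:3]1[cH:6][cH:8][cH:9]o1` and `CS[c:3]1[cH:6][cH:8][cH:9]o1`. These belong to the chloro, methoxy and methylthio members, in that order. The group stands directly on an atom that takes a new bond. It stands two bonds from C9, through the ring oxygen. I sort the members by the atom attached to C3. The bromo and chloro members put a halogen there, with nothing further attached. The methoxy and methylthio members put oxygen or sulfur there, and that atom carries a methyl group.

What should that do to the barrier? The forecaster reasoned that the barrier would depend on how well the group could push electron density through the ring to C9. The forecaster also reasoned that the group would have to stabilize partial positive charge on C3. The forecaster judged that the methoxy group would be the best donor of the set. It should give the lowest barrier. The methylthio group should donate too, but its overlap with the ring should be poorer. The forecaster judged that it would come second, clearly below the halogens. The two halogens should withdraw by induction, and both should raise the barrier above the other two groups. Bromine should withdraw less than chlorine and should accommodate the charge on C3 a little better. The forecaster reasoned that chlorine would end highest.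

Now I need energies. Energies are given in electronic energy at ωB97M-V/def2-TZVP//B3LYP-D3(BJ)/def2-SVP in the gas phase and a barrier is counted from the separated molecules, unless something else is named. The blind forecast that the barriers would rise in the order the methoxy member, the methylthio member, the bromo member and the chloro member holds as far as the calculation tells them apart: in rising order of the barrier in electronic energy above the separated molecules at ωB97M-V/def2-TZVP//B3LYP-D3(BJ)/def2-SVP in the gas phase: the methoxy member, 8.4 kcal/mol; the methylthio member, 13.9 kcal/mol; the chloro member, 17.6 kcal/mol, and the bromo member, 18.3 kcal/mol, about the same. Across the four I get a range of 9.9 kcal/mol between the lowest and the highest value of the barrier in electronic energy above the separated molecules at ωB97M-V/def2-TZVP//B3LYP-D3(BJ)/def2-SVP in the gas phase in the series.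

What else changes from member to member? I take one quantity at a time, and I begin with the reaction energy. The bromo member comes with a reaction energy for the bromo member of -4.0 kcal/mol in electronic energy between the separate, relaxed molecules of the two sides at ωB97M-V/def2-TZVP//B3LYP-D3(BJ)/def2-SVP in the gas phase. The chloro member comes with a reaction energy for the chloro member of -4.7 kcal/mol in electronic energy between the separate, relaxed molecules of the two sides at ωB97M-V/def2-TZVP//B3LYP-D3(BJ)/def2-SVP in the gas phase. For the methoxy member I have a reaction energy for the methoxy member of -10.0 kcal/mol in electronic energy between the separate, relaxed molecules of the two sides at ωB97M-V/def2-TZVP//B3LYP-D3(BJ)/def2-SVP in the gas phase. The methylthio member has a reaction energy for the methylthio member of -3.4 kcal/mol in electronic energy between the separate, relaxed molecules of the two sides at ωB97M-V/def2-TZVP//B3LYP-D3(BJ)/def2-SVP in the gas phase.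

Now the bonds themselves. By bond order is meant the Wiberg bond order in the IAO basis, at B3LYP-D3(BJ)/def2-SVP. I start with C9-C1. In rising order of the share of its change in bond order that C9-C1 has made at the transition state: the bromo member, 67%, and the chloro member, 67%, and the methoxy member, 67%, about the same; the methylthio member, 76%. Then I turn to C3-O5. In rising order of the share of its change in bond order that C3-O5 has made at the transition state: the methoxy member, 23%; the chloro member, 33%, and the bromo member, 34%, and the methylthio member, 34%, about the same.

Next the distances, again one bond at a time. In rising order of the length of C9-C1 at the transition state: the methylthio member, 1.71 Å; the methoxy member, 1.78 Å, and the bromo member, 1.79 Å, and the chloro member, 1.80 Å, about the same. For C3-O5 the halogen members show C3-O5 at 2.10 Å at the transition state of the bromo member and C3-O5 at 2.10 Å at the transition state of the chloro member. The two remaining members show C3-O5 at 2.25 Å at the transition state of the methoxy member and C3-O5 at 2.13 Å at the transition state of the methylthio member.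

Now I set the two new bonds against each other inside each member. At the transition state of the bromo member, C9-C1 is further along than C3-O5, and C9-C1 is further along than C3-O5 at the transition state of the chloro member. At the transition state of the methoxy member, C9-C1 is further along than C3-O5, and at the transition state of the methylthio member, C3-O5 is less advanced than C9-C1.

One question remains: where does the saddle point stand on the path? The transition state is central in all four members.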